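In the first molecule, `[CH:9]#[N+:5][NH-:2]`, the reacting ends carry only hydrogen: C9 bears one hydrogen, N2 bears one hydrogen, and N5 between them bears no group. In the second molecule, `C[C:7]#[C:8]c1ccccc1`, each reacting end carries one group: C7 bears a methyl group and C8 bears a phenyl group. The whole step as drawn is `[CH:9]#[N+:5][NH-:2].C[C:7]#[C:8]c1ccccc1>>C[c:7]1[nH:2][n:5][cH:9][c:8]1-c1ccccc1`. The step drawn here, read from left to right, is a 1,3-dipolar cycloaddition of a nitrile imine to an alkyne.

The first molecule is an open chain of three heavy atoms, C9, N5 and N2. A triple bond joins C9 to N5, and a single bond joins N5 to N2. As drawn, N5 carries a positive formal charge, N2 carries a negative one, and C9 carries none. The second molecule has a triple bond between C7 and C8, flanked by the methyl group on one side and the phenyl group on the other. Two bonds form, each joining an end of one molecule to an end of the other. C9-C8 forms between the hydrogen-bearing carbon and the phenyl-bearing carbon. N2-C7 forms between the hydrogen-bearing nitrogen and the methyl-bearing carbon. No bond breaks, and each hydrogen stays on its atom. The atoms of C9-N5 and of C8-C7 stay bonded to each other, but neither pair is joined by a triple bond in the product. The product, `C[c:7]1[nH:2][n:5][cH:9][c:8]1-c1ccccc1`, is a neutral pyrazole whose new ring holds N2, N5, C9, C8 and C7, with the methyl group on C7, the phenyl group on C8 and hydrogen on C9 and N2.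

Counted from the separated molecules; in this class two molecules meet at the saddle point; all at B3LYP-D3(BJ)/def2-SVP in the gas phase, the geometries and harmonic frequencies too. Added here is the change in zero-point energy, the energy that a molecule's vibrations keep even at absolute zero. The barrier goes from 8.6 kcal/mol in electronic energy to 9.7 kcal/mol with zero-point energy: by +1.1 kcal/mol. In the 108 reactions counted for this class the median correction is +0.8 kcal/mol, four in five from +0.5 kcal/mol to +1.1 kcal/mol. A margin of 0.3 kcal/mol around the electronic barrier plus 0.8 kcal/mol took in at least four in five of these reactions: keep it for a further reaction. Here: 9.4 kcal/mol by the sum, 9.7 kcal/mol by the calculation: 0.3 kcal/mol apart, inside the margin.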